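Student: When someone quotes "the barrier" of this rearrangement, which number do they mean?

Let us start from the structures. The reactant `C/[CH:5]=[CH:8]/[CH2:1][CH2:2]/[CH:9]=[CH:4]/OC(F)(F)F` is an open chain with two double bonds. C5 bears a methyl group, C4 bears a trifluoromethoxy group, and the methylene carbons C1 and C2 join the two alkene units. In the product `C[C@@H:5]([CH:8]=[CH2:1])[C@@H:4](OC(F)(F)F)[CH:9]=[CH2:2]` the methyl and trifluoromethoxy groups sit on neighbouring saturated carbons. To get there, C5-C4 forms and C1-C2 breaks. C8-C1 rises to a double bond and so does C2-C9. C5-C8 drops to a single bond, and C9-C4 drops to a single bond as well. At the transition state the reacting atoms form a ring of six atoms, in the chair shape.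

From the structures alone, the forecaster reasoned that the two substituents would change the climb only slightly against a bare diene. The forecaster thought that the methyl group should help a little, and it reasoned that the trifluoromethoxy oxygen would donate too weakly to help. For the reaction energy, the forecaster argued that trading two internal alkenes for two terminal ones should cost energy, and it expected the loss of overlap between the oxygen and its double bond to add to that cost.

Now a convention is needed: barriers are counted from the reactant at its lowest located minimum; unless something else is named they are given in electronic energy, in the gas phase, at ωB97M-V/def2-TZVP//B3LYP-D3(BJ)/def2-SVP. For this saddle point the calculation finds a barrier in electronic energy above the reactant at its lowest located minimum at ωB97M-V/def2-TZVP//B3LYP-D3(BJ)/def2-SVP in the gas phase that comes to 39.9 kcal/mol. On the height of the climb, the blind forecast of 33.0 kcal/mol for the barrier in electronic energy above the reactant at its lowest located minimum at ωB97M-V/def2-TZVP//B3LYP-D3(BJ)/def2-SVP in the gas phase came out 6.9 kcal/mol too low. The two sides are separated by a -0.8 kcal/mol reaction energy in electronic energy between the separate, relaxed molecules of the two sides at ωB97M-V/def2-TZVP//B3LYP-D3(BJ)/def2-SVP in the gas phase. The blind forecast of 6.0 kcal/mol for the reaction energy in electronic energy between the separate, relaxed molecules of the two sides at ωB97M-V/def2-TZVP//B3LYP-D3(BJ)/def2-SVP in the gas phase came out 6.8 kcal/mol too high.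

Next comes the kind of energy. Zero-point energy is the vibrational energy that a molecule keeps even in its lowest vibrational state. With it included, the same saddle point has a barrier in electronic energy with zero-point energy above the reactant at its lowest located minimum at ωB97M-V/def2-TZVP//B3LYP-D3(BJ)/def2-SVP in the gas phase that comes to 38.9 kcal/mol. In the step to enthalpy, going from electronic energy to enthalpy at B3LYP-D3(BJ)/def2-SVP in the gas phase lowers the barrier, counted from the reactant at its lowest located minimum, by 1.7 kcal/mol. For the harmonic free energy, going from electronic energy to free energy (harmonic, 1 atm) at B3LYP-D3(BJ)/def2-SVP in the gas phase raises the barrier, counted from the reactant at its lowest located minimum, by 1.4 kcal/mol. With the low modes treated after Grimme one obtains a barrier in free energy (low modes after Grimme, 1 atm) above the reactant at its lowest located minimum at ωB97M-V/def2-TZVP//B3LYP-D3(BJ)/def2-SVP in the gas phase that comes to 40.3 kcal/mol. At the other standard state the harmonic treatment yields a barrier in free energy (harmonic, 1 M) above the reactant at its lowest located minimum at ωB97M-V/def2-TZVP//B3LYP-D3(BJ)/def2-SVP in the gas phase that comes to 41.2 kcal/mol.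

Last, the level of theory on the same geometries: the barrier in electronic energy above the reactant at its lowest located minimum in the gas phase, always with the saddle point and the minima on both sides as optimised at B3LYP-D3(BJ)/def2-SVP, comes to 34.1 kcal/mol at B3LYP-D3(BJ)/def2-SVP, 33.5 kcal/mol at B3LYP-D3(BJ)/6-31G(d), 38.0 kcal/mol at M06-2X/def2-TZVP, 40.7 kcal/mol at ωB97X-D/def2-SVP and 39.9 kcal/mol at ωB97M-V/def2-TZVP. Against the level of the geometry, going from B3LYP-D3(BJ)/def2-SVP to B3LYP-D3(BJ)/6-31G(d)//B3LYP-D3(BJ)/def2-SVP, in electronic energy in the gas phase, moves the barrier, counted from the reactant at its lowest located minimum, by 0.6 kcal/mol, which counts as about the same. Likewise, going from B3LYP-D3(BJ)/def2-SVP to M06-2X/def2-TZVP//B3LYP-D3(BJ)/def2-SVP, in electronic energy in the gas phase, raises the barrier, counted from the reactant at its lowest located minimum, by 3.9 kcal/mol. Finally, going from B3LYP-D3(BJ)/def2-SVP to ωB97X-D/def2-SVP//B3LYP-D3(BJ)/def2-SVP, in electronic energy in the gas phase, raises the barrier, counted from the reactant at its lowest located minimum, by 6.6 kcal/mol.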